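The question is how high the barrier of the step `C[C:6]#[N:3].C=[C:1](C)[CH:5](C)[NH2:9]>>[H]/[N:9]=[CH:5]/C.C=[C:1](C)/[C:6](C)=[N:3]\[H]` lies and what its transition state looks like.

The forecaster thought of an amine analogue of a retro-ene fragmentation, with the nitrile accepting both the carbon fragment and the hydrogen. The drawn structures show how the atoms are linked. C5 carries a methyl group and joins N9 to the alkene carbon C1, and H9 sits on N9. C6 is the nitrile carbon, triply bonded to N3. In the step, C6-C1 and N3-H9 form while C1-C5 and H9-N9 break, and the reacting atoms form a ring of six. C5-N9 rises to a double bond, and C6-N3 goes from a triple to a double bond.

The forecaster judged a cyclic exchange of this kind to be demanding. The nitrile nitrogen was thought to be a weak hydrogen acceptor that would have to bend out of its linear arrangement. The forecaster assumed that the carbon-carbon bond to be broken would be unactivated. The methyl group on C5 and the alkene on C1 were thought to give the developing partial charges limited help. The forecaster reasoned that all of this should make the climb a hard one. The forecaster reasoned that the step should trade one set of carbon-carbon, nitrogen-hydrogen and nitrile bonds for a closely matched set with an imine bond, and it expected the step to be close to thermoneutral, perhaps mildly uphill. With every bond change coupled, the transition state should be roughly midway. H9 should sit nearly equidistant between N9 and N3, and both nitrogen-hydrogen distances should be stretched alike. The carbon-carbon bonds should be partly formed and partly broken to comparable extents. The forecaster concluded that the transition state would be central.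

Partner A is `C=[C:1](C)[CH:5](C)[NH2:9]`, which bears C1, C5, H9 and N9, and partner B is `C[C:6]#[N:3]`, which bears N3 and C6. In the calculation, the frontier orbitals set the HOMO of partner A at -6.3 eV at B3LYP-D3(BJ)/def2-SVP opposite the LUMO of partner B at 0.8 eV at B3LYP-D3(BJ)/def2-SVP. The reverse pairing sets the HOMO of partner B at -9.0 eV at B3LYP-D3(BJ)/def2-SVP opposite the LUMO of partner A at 0.4 eV at B3LYP-D3(BJ)/def2-SVP. The gap from the HOMO of partner B to the LUMO of partner A at B3LYP-D3(BJ)/def2-SVP, 9.4 eV, is larger than the gap from the HOMO of partner A to the LUMO of partner B at B3LYP-D3(BJ)/def2-SVP, 7.2 eV.

The cost of the step comes next. The level is ωB97M-V/def2-TZVP//B3LYP-D3(BJ)/def2-SVP in the gas phase and the energies are given in electronic energy, unless something else is named; a barrier is counted from the separated molecules. The work of reshaping comes to 64.2 kcal/mol of electronic energy to distort partner A into its transition-state shape at B3LYP-D3(BJ)/def2-SVP in the gas phase. The other share is 26.5 kcal/mol of electronic energy to distort partner B into its transition-state shape at B3LYP-D3(BJ)/def2-SVP in the gas phase. Against these two costs stands an electronic interaction energy of -35.5 kcal/mol between the two distorted partners at the transition state at B3LYP-D3(BJ)/def2-SVP in the gas phase. The 64.2 kcal/mol of electronic energy to distort partner A, the 26.5 kcal/mol of electronic energy to distort partner B and the electronic interaction energy of -35.5 kcal/mol between them add up to the barrier of 55.2 kcal/mol in electronic energy above the separated molecules at B3LYP-D3(BJ)/def2-SVP in the gas phase. The climb itself stands at a barrier in electronic energy above the separated molecules at ωB97M-V/def2-TZVP//B3LYP-D3(BJ)/def2-SVP in the gas phase that comes to 71.0 kcal/mol. The blind forecast of 45.0 kcal/mol for the barrier in electronic energy above the separated molecules at ωB97M-V/def2-TZVP//B3LYP-D3(BJ)/def2-SVP in the gas phase was 26.0 kcal/mol too low.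

The geometry starts with the hydrogen in transit. The path opens with H9-N9 measuring 1.02 Å at the reactant end of the path and reaches H9-N9 measuring 1.11 Å at the transition state. The forecast of 1.30 Å for H9-N9 was 0.19 Å too long. The receiving bond shows N3-H9 measuring 1.03 Å at the product end of the path and N3-H9 measuring 1.51 Å at the transition state. The forecast of 1.30 Å for N3-H9 was 0.21 Å too short. In the carbon frame, the departing link shows C1-C5 measuring 1.53 Å at the reactant end of the path and C1-C5 measuring 2.05 Å at the transition state. The incoming link shows C6-C1 measuring 1.73 Å and C6-C1 measuring 1.50 Å at the product end of the path.

The electronic side of the step needs one convention: the bond orders are of Wiberg's kind, in the IAO basis and the charges are IAO charges, at B3LYP-D3(BJ)/def2-SVP. The forming pair shows C6-C1 with a bond order of 0.69 at the transition state and N3-H9 with a bond order of 0.25. The breaking pair shows C1-C5 with a bond order of 0.45 and H9-N9 with a bond order of 0.65. The remaining pair shows C5-N9 with a bond order of 1.35 and C6-N3 with a bond order of 2.22. Charge moves between the molecules as well: partner A has given up 0.22 e of charge at the transition state, and partner B has taken up 0.22 e of charge at the transition state. The receiving nitrogen shows a charge of -0.25 e on N3 at the reactant end of the path and a charge of -0.39 e on N3 at the transition state. The amine nitrogen shows a charge of -0.56 e on N9 at the reactant end of the path and a charge of -0.43 e on N9 at the transition state.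

Progress along each bond completes the account. C6-C1 has covered 67% of the way to its product bond order, and N3-H9 has covered 26% of the way to its product bond order. For the breaking pair, C1-C5 has covered 54% of the way to its product bond order, and H9-N9 has covered 28% of the way to its product bond order. Along the path N3-H9 lags behind C6-C1. Across the four, the four forming and breaking bonds have made 44% of their change in bond order on average at the transition state. The calculation also yields a synchronicity of 0.75 at the transition state, and the path has a single stage. The blind forecast that the transition state would be central holds: this is a central transition state.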